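Which bonds have to be made and broken, atom by atom, can be taken from the labelled reaction: `N#CC[C:9]#[N+:1][S-:2].C[C:5](C)=[CH:7]CC#N>>C[C:5]1(C)[C:9](CC#N)=[N:1][S:2][C@H:7]1CC#N`. As drawn, from left to right, this step is a 1,3-dipolar cycloaddition of a nitrile sulfide to an alkene. C9-C5 and S2-C7 have to be made, and no bond has to break. The nitrile sulfide `N#CC[C:9]#[N+:1][S-:2]` has a triple bond between C9 and N1, with the formal positive charge on N1 and the formal negative charge on S2, which is bonded to N1; C9 carries a cyanomethyl group. The alkene `C[C:5](C)=[CH:7]CC#N` has its double bond between C5 and C7: C5 carries two methyl groups, and C7 carries one hydrogen and a cyanomethyl group. C9 is joined to the alkene carbon with the two methyl groups, and S2 to the alkene carbon with the hydrogen. The product `C[C:5]1(C)[C:9](CC#N)=[N:1][S:2][C@H:7]1CC#N` is a single molecule with a five-membered ring of C5, C9, N1, S2 and C7, and it has no formal charges. C9-N1 is drawn triple on the left and double on the right. C5-C7 drops to a single bond. C7 is a stereocentre, drawn with one configuration. The energies are electronic, in the gas phase; the two levels differ in how the energy is computed, not in the structures: the geometries are those of B3LYP-D3(BJ)/def2-SVP; a reaction energy is the difference between the separate, relaxed molecules of the two sides. From M06-2X/def2-TZVP to ωB97M-V/def2-TZVP this step's reaction energy goes from -52.8 kcal/mol to -58.5 kcal/mol: the reaction energy shifts by -5.7 kcal/mol. Among the 792 steps counted for this class, the median shift is -6.0 kcal/mol and eight of ten fall between -6.6 kcal/mol and -5.3 kcal/mol; this step is among those counted and lies inside that span. For a further step of this class, the class's rule gives that step's reaction energy at ωB97M-V/def2-TZVP as the one at M06-2X/def2-TZVP less 6.0 kcal/mol, give or take 0.7 kcal/mol (how far that span reaches from its median); the margin is on the shift between the two levels alone, not on how accurate either level is. This step by the rule: -52.8 kcal/mol less 6.0 kcal/mol comes to -58.8 kcal/mol; the value computed at ωB97M-V/def2-TZVP is -58.5 kcal/mol; the difference, 0.3 kcal/mol, is inside the margin.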